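Faced with `[Cl:4][c:9]1nc(-c2occc2)c2c(c1)n(cc2)Cc1ccc(cc1)OC.[n-:3]1cccc1>>c1ccc(-c2c3c(c[c:9](-[n:3]4cccc4)n2)n(cc3)Cc2ccc(OC)cc2)o1.[Cl-:4]`, the forecaster thought first of the bare negative charge of the anion in the gas phase. The step is an attack by an anionic nucleophile at a halogen-bearing aromatic carbon. Two bonds change: C9-N3 forms and C9-Cl4 breaks. C9 bears the chlorine and stands next to the nitrogen of the six-membered ring. That ring carries a furan ring on its other carbon next to the nitrogen, and a methoxybenzyl group stands on the nitrogen of the fused five-membered ring.

The forecaster reasoned that contacts with ring hydrogens would bind the anion to the substrate, and that this stabilisation would make the barrier larger than the anion's reactivity might suggest. The ring nitrogen next to C9 should help by taking up negative charge. The forecaster argued that the alkylated nitrogen of the fused ring would donate electrons and blunt the electrophilicity of the six-membered ring. The forecaster judged the furan ring to be no strong acceptor. The methoxybenzyl group was thought to be too remote to matter. Pyrrolide was thought to be a weak nucleophile, with its charge spread over the ring. Chloride should be a good leaving group. The forecaster pictured a saddle point in which C9-N3 would be substantially formed yet long and C9-Cl4 clearly stretched. The forecaster concluded that the weak nucleophile, the deactivated ring and the initial attraction would all push the barrier upward.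

The origin of the energies and coordinates is OrbMol v2, a neural network potential. The zero is the complex of the two partners, with gas-phase electronic energy. The calculation finds a 17.7 kcal/mol barrier. The blind forecast of 20.0 kcal/mol for the barrier came out 2.3 kcal/mol too high. The overall energy change comes to a reaction energy of -45.5 kcal/mol from one end of the path to the other, where the products remain together as one complex. Just one starting conformer and arrangement of the partners was followed.

Now the saddle point itself. Wiberg bond orders and charges come from GFN2-xTB. Between the two partners, the pyrrolide has given up electron density at the saddle point, and the substrate has taken up electron density at the transition state. The same structure carries a bond order of 0.49 for C9-N3 at the transition state beside a bond order of 0.87 for C9-Cl4. For the bond that forms, the computed geometry has C9-N3 at 1.87 Å at the saddle point and C9-N3 at 1.41 Å at the product end. The blind guess of 1.80 Å for C9-N3 at the transition state ended up 0.07 Å too short. The bond to chlorine appears as C9-Cl4 at 1.75 Å at the start of the path and C9-Cl4 at 1.81 Å in the transition structure. The forecast of 2.12 Å for C9-Cl4 was 0.31 Å too long. The potential stands in for ωB97M-V with def2-TZVPD. To match DFT on like steps, the energy of the saddle point was lowered by three tenths of a kcal/mol.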